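In the five-membered ring of `C[C:2]1(C)[C:3](=[O:1])N(O)C[CH2:4]1`, C2 carries two methyl groups and is bonded to C3 and to the methylene carbon C4, while C3 bears the carbonyl oxygen O1 and the ring nitrogen, which holds a hydroxyl group. The step as drawn leads to `C[C:2]1(C)[O:1][C:3]12N(O)C[CH2:4]2`. C4-C3 forms, C2-O1 forms, C2-C4 breaks, and C3-O1 drops to a single bond. C2 keeps its bond to C3. The product therefore holds a three-membered ring of C2, O1 and C3, joined in spiro fashion at C3 to a four-membered ring that contains C4 and the nitrogen. How these changes are spaced along the path is a question that the drawn structures leave open.

The forecaster reasoned that the step gives up a carbonyl in a five-membered ring for two small rings, and it expected the barrier to reflect that exchange. The forecaster judged that the transition state should lie close to the product, with both forming bonds already fairly short. It reasoned that the two methyl groups should favour positive character at C2. It also argued that O1 has the shorter distance to travel (a mistake, since O1 starts no closer to C2 than C4 does to C3) and that this positive character should pull it in. The forecaster concluded that C2-O1 would be further along than C4-C3 at the transition state.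

The optimised saddle point has 1.66 Å for C4-C3 and 2.31 Å for C2-O1 and 2.53 Å for C2-C4 at the transition state. On the migrating carbon, the forecast of 2.05 Å for C4-C3 was 0.39 Å too long. The forecast of 1.90 Å for C2-O1 was 0.41 Å too short. For comparison, the structure at the far end of the step has C4-C3 at 1.53 Å at the product end of the path and C2-O1 at 1.47 Å, and the breaking bond starts from C2-C4 at 1.55 Å at the reactant end of the path.

Bond orders are Wiberg bond orders in the IAO basis and charges are IAO charges, at B3LYP-D3(BJ)/def2-SVP. On that measure, C4-C3 stands at 78% of its change in bond order at the transition state, while C2-O1 stands at 16% of its change in bond order. C2-C4 stands at 91% of its change in bond order, and the three forming and breaking bonds have made 62% of their change in bond order on average. The former carbonyl shows a C3-O1 bond order of 1.24. The bond order of C4-C3 at the transition state, 0.76, is larger than that of C2-O1, 0.19. The blind forecast that C2-O1 would be further along than C4-C3 at the transition state does not hold: C4-C3 is further along than C2-O1 at the transition state. As for the sequence, along the path C4-C3 changes before C2-O1, and along the path C2-O1 lags behind C2-C4. In the calculation, along the path the bonds change in one stage.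

How high does this saddle point stand? What follows is electronic energy at ωB97M-V/def2-TZVP on geometries from B3LYP-D3(BJ)/def2-SVP in the gas phase wherever nothing else is named, with each barrier counted from the minimum at the reactant end of the path. The calculation gives a 99.5 kcal/mol barrier in electronic energy above the minimum at the reactant end of the path at ωB97M-V/def2-TZVP//B3LYP-D3(BJ)/def2-SVP in the gas phase. The blind forecast of 70.0 kcal/mol for the barrier in electronic energy above the minimum at the reactant end of the path at ωB97M-V/def2-TZVP//B3LYP-D3(BJ)/def2-SVP in the gas phase was 29.5 kcal/mol too low. The step ends at a 51.0 kcal/mol reaction energy in electronic energy between the minima at the two ends of the path at ωB97M-V/def2-TZVP//B3LYP-D3(BJ)/def2-SVP in the gas phase.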